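Two bonds have to be made in `[CH:4]#[N+:9][NH-:3].C[C:8]#[C:6]c1ccccc1Cl>>C[c:8]1[cH:4][n:9][nH:3][c:6]1-c1ccccc1Cl`: C4-C8 and N3-C6. Neither of them exists on the left, and both stand in the ring on the right. The drawing marks nothing as broken outright. C4-N9 and C8-C6, each drawn triple on the left, remain as ring bonds of the product, and N9-N3 remains as well.

The atoms can be read off the drawing. C4 carries one hydrogen, N9 the formal plus charge, and N3 one hydrogen and the formal minus charge. On the alkyne, C8 bears the methyl group and C6 bears the chlorophenyl ring, with its chlorine ortho to the alkyne. C4 joins C8 and N3 joins C6, so the methyl group ends up beside C4 and the chlorophenyl ring beside N3. The product's ring has five atoms: C4, N9, N3, C6 and C8.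

As drawn, from left to right, this step is a 1,3-dipolar cycloaddition of a nitrile imine to an alkyne.

How high is the climb to the saddle point that links these two molecules? Does one number describe it, or does the number depend on how the energy is evaluated?

Energies here keep to the setting, unless another is named: electronic energy, ωB97M-V/def2-TZVP//B3LYP-D3(BJ)/def2-SVP, the gas phase, with a barrier measured from the separated molecules. In that setting the calculation finds a barrier that comes to 10.6 kcal/mol in electronic energy above the separated molecules at ωB97M-V/def2-TZVP//B3LYP-D3(BJ)/def2-SVP in the gas phase.

What happens when the method of evaluation is exchanged? Level after level on the same structures (the saddle point and the minima on both sides, from B3LYP-D3(BJ)/def2-SVP), the barrier in electronic energy above the separated molecules in the gas phase reads 6.7 kcal/mol at B3LYP-D3(BJ)/def2-SVP, 9.4 kcal/mol at B3LYP-D3(BJ)/def2-TZVP, 9.9 kcal/mol at M06-2X/6-311+G(d,p), 8.6 kcal/mol at PBE0-D3(BJ)/def2-TZVP and 10.6 kcal/mol at ωB97M-V/def2-TZVP.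

How far does each of these stand from the level that produced the geometries? Taking them in turn, going from B3LYP-D3(BJ)/def2-SVP to B3LYP-D3(BJ)/def2-TZVP//B3LYP-D3(BJ)/def2-SVP, in electronic energy in the gas phase, raises the barrier, counted from the separated molecules, by 2.7 kcal/mol. In the same way, going from B3LYP-D3(BJ)/def2-SVP to M06-2X/6-311+G(d,p)//B3LYP-D3(BJ)/def2-SVP, in electronic energy in the gas phase, raises the barrier, counted from the separated molecules, by 3.2 kcal/mol, and going from B3LYP-D3(BJ)/def2-SVP to PBE0-D3(BJ)/def2-TZVP//B3LYP-D3(BJ)/def2-SVP, in electronic energy in the gas phase, raises the barrier, counted from the separated molecules, by 1.9 kcal/mol.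

What remains is the surrounding medium, so far left out of the count. What does a continuum around the molecules do to the climb? Two models of one solvent give the answer for that solvent: going from the gas phase to a conductor-like polarizable continuum model of acetonitrile at B3LYP-D3(BJ)/def2-SVP, in electronic energy, raises the barrier, counted from the separated molecules, by 2.4 kcal/mol, and going from the gas phase to the SMD (solvation model based on density) continuum model of acetonitrile at B3LYP-D3(BJ)/def2-SVP, in electronic energy, raises the barrier, counted from the separated molecules, by 2.0 kcal/mol. A second solvent gets the same pair of models: going from the gas phase to a conductor-like polarizable continuum model of toluene at B3LYP-D3(BJ)/def2-SVP, in electronic energy, raises the barrier, counted from the separated molecules, by 1.4 kcal/mol, and going from the gas phase to the SMD (solvation model based on density) continuum model of toluene at B3LYP-D3(BJ)/def2-SVP, in electronic energy, raises the barrier, counted from the separated molecules, by 1.3 kcal/mol.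

Where does the step lead once the five-membered ring has closed?

The step shows a reaction energy of -99.0 kcal/mol in electronic energy between the minima at the two ends of the path at B3LYP-D3(BJ)/def2-SVP in the gas phase.

It also has a reaction energy of -102.8 kcal/mol in electronic energy between the minima at the two ends of the path at ωB97M-V/def2-TZVP//B3LYP-D3(BJ)/def2-SVP in the gas phase.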